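`c1(Cl)ccc(cc1)CNC[C@H]1C[C@H]1[N:1]1CCN(CC1)C.[CH3:6][Br:2]`

The bonds at issue are N1-C6 and C6-Br2, in this reaction: `c1(Cl)ccc(cc1)CNC[C@H]1C[C@H]1[N:1]1CCN(CC1)C.[CH3:6][Br:2]>>C(NC[C@H]1C[C@H]1[N+:1]1([CH3:6])CCN(C)CC1)c1ccc(cc1)Cl.[Br-:2]`. N1 is the ring nitrogen that bears the cyclopropane ring, and C6 is the methyl carbon of the bromomethane. N1-C6 forms and C6-Br2 breaks. In the product N1 carries four carbon substituents and a formal positive charge, and Br2 stands alone with a formal negative charge.

The drawing shows a displacement of halide from an alkyl halide by a tertiary amine.

How high is the barrier of this step? That question splits in two. In which kind of energy is the number given, and from which zero is it counted? One saddle point stands behind every figure below.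

To begin with a single convention, gas-phase electronic energy is meant, counted from the separate molecules, where nothing else is named. The origin of structures and energies is OrbMol v2, which is a neural network potential. Under that convention this step has a 13.6 kcal/mol barrier in electronic energy above the separated molecules. The barrier comes from one starting conformer.

What becomes of this number when the bare electronic energy gives way to free energy? The low modes need a word here. The treatment after Grimme gives each vibration an entropy between that of a harmonic oscillator and that of a free rotor, closer to the rotor the softer the vibration, while zero-point energy and enthalpy stay harmonic. Free energy (low modes after Grimme, at 298 K and 1 atm) in place of electronic energy lifts the barrier from the separate molecules by 13.7 kcal/mol. That places the step at a 27.3 kcal/mol barrier in free energy above the separated molecules.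

From where is the barrier counted? Two partners offer two zeros: the molecules apart, and the minimum that they form with each other. The second zero brings a 21.3 kcal/mol barrier in electronic energy above the partners' complex. The electronic barrier is 7.7 kcal/mol higher from the complex of both partners than from the isolated molecules. The free-energy counterpart is a 23.1 kcal/mol barrier in free energy above the partners' complex. The potential stands in for ωB97M-V/def2-TZVPD.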